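Which groups sit at the reacting atoms of `[H]/N=[C:8](/N)[N:5](C)/[N:6]=[CH:9]/C>>[H]/N=[C:8](N)\[N+:6](=[CH:9]/C)[N-:5]C`? C8 carries an imino group and an amino group, and its third neighbour is N5. N5 carries a methyl group and is bound to N6. N6 is doubly bound to C9, and C9 carries one hydrogen and a methyl group. One molecule stands on each side of this step. The steps of its class are taken from two public data sets and computed anew: those in which the same pattern of bonds between the same elements forms, breaks and changes in order.

What kind of molecule is the reactant? It is an open-chain hydrazone, neutral and with no formal charge on any atom. The four atoms C8, N5, N6 and C9 form an unbranched run through its middle. N5 has three neighbours in the drawing, and N6 has two. No ring appears on either side of the reaction.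

Which bonds are made and which are broken? N5-C8 breaks and C8-N6 forms, so the carbon with its imino and amino groups changes its nitrogen partner, from N5 to the adjacent N6. One bond breaks and one bond forms. The nitrogen-nitrogen bond stays in place and links the old partner to the new one. The methyl group stays on N5, and no hydrogen changes its atom.

What is new in the product? It is an azomethine imine with two formal charges. N6 now bears the positive charge and has three neighbours, C8 among them, with its double bond to C9 still drawn. N5 now bears the negative charge and keeps just two neighbours, its methyl group and N6.

Barriers from the minimum at the reactant end of the path, in electronic energy, in the gas phase, on geometries optimised at B3LYP-D3(BJ)/def2-SVP. -0.5 kcal/mol: by so much this step's barrier moves from M06-2X/def2-TZVP, 68.2 kcal/mol, to ωB97M-V/def2-TZVP, 67.7 kcal/mol. The 59 steps of its class computed alike show -0.1 kcal/mol in the median for that change, eight of ten between -1.8 kcal/mol and +0.6 kcal/mol: this step lies inside that span. Between M06-2X/def2-TZVP and ωB97M-V/def2-TZVP the class's median move is small, -0.1 kcal/mol: on a next step of this class computed alike it is the allowance that counts: 1.7 kcal/mol around the barrier at M06-2X/def2-TZVP with the median added, as in eight of ten or more of these steps. On this step itself 68.2 kcal/mol with the median added gives 68.1 kcal/mol, 0.4 kcal/mol from the 67.7 kcal/mol at ωB97M-V/def2-TZVP: within that allowance; taken as it is, the barrier at M06-2X/def2-TZVP misses that at ωB97M-V/def2-TZVP by 0.5 kcal/mol; this step is one of the 59 steps counted.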